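Student: How high is the barrier of the step `O=[c:9]1[o:8][c:1](-c2ccccc2)[n:3][n:4]1C(F)(F)F>>O=[C:9]=[O:8].FC(F)(F)[N-:4][N+:3]#[C:1]c1ccccc1`, and how much does that figure depend on the kind of calculation?

Tutor: Let us begin with the groups, as drawn. C1 carries a phenyl group, joined to it directly. N4 carries a trifluoromethyl group. C9 carries a carbonyl oxygen outside the ring. N3 and O8 carry no group at all; each has just its two ring neighbours. Those five atoms, C9, O8, C1, N3 and N4, make up the five-membered ring of the reactant `O=[c:9]1[o:8][c:1](-c2ccccc2)[n:3][n:4]1C(F)(F)F`, which is drawn neutral.

As drawn, from left to right, this step is a loss of carbon dioxide from a 1,3,4-oxadiazol-2(3H)-one to a nitrile imine.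

Now walk round the ring. O8 sits between C9 and C1, and N4 sits between N3 and C9, which places C9 next to both O8 and N4. C1-O8 breaks, and N4-C9 breaks. These two cuts split the ring into two fragments. One holds C9, O8 and the carbonyl oxygen; the other holds C1, N3 and N4 with their groups. The bond between the two ring nitrogens stays, and no bond forms between atoms that were apart in the reactant. The phenyl ring and the three fluorines are drawn alike on both sides.

In the same step, C9-O8 rises to a double bond, and C9 now bears two double-bonded oxygens in `O=C=O`. C1-N3 rises to a triple bond in `FC(F)(F)[N-:4][N+:3]#[C:1]c1ccccc1`. There C1 bears the phenyl group and that triple bond, N3 bears a positive formal charge, and N4 bears a negative formal charge beside its trifluoromethyl group.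

Electronic energies in the gas phase, barriers from the reactant at its lowest located minimum; both levels on geometries from B3LYP-D3(BJ)/def2-SVP.

Between B3LYP-D3(BJ)/def2-SVP and ωB97M-V/def2-TZVP this step's barrier moves by +4.6 kcal/mol: from 49.6 kcal/mol to 54.2 kcal/mol.

The 54 steps of its class computed alike show +5.6 kcal/mol in the median for that change, eight of ten between +5.1 kcal/mol and +6.7 kcal/mol: this step lies under the lower end of that span.

Add the class's median to a barrier at B3LYP-D3(BJ)/def2-SVP: in eight of ten or more of these steps the sum lay within 1.1 kcal/mol of the barrier at ωB97M-V/def2-TZVP; on a next step of the class allow for as much.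

For this step too the sum came within the allowance: 55.2 kcal/mol, 1.0 kcal/mol from its barrier at ωB97M-V/def2-TZVP; the allowance is the longer of the span's two sides, so a step beyond the span's nearer end can still lie within the allowance; taken as it is, the barrier at B3LYP-D3(BJ)/def2-SVP misses that at ωB97M-V/def2-TZVP by 4.6 kcal/mol; this step is itself among the 54 steps counted.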